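`Fc1ccccc1C[S@@H+:8][SiH2-:1]`

Notes to self: one hydrogen shift, read from the drawing. S8 carries three partners: H8, Si1 and a benzylic methylene whose ring has a fluorine ortho to it. S8 bears a formal plus charge. Si1 bears a formal minus charge and has two hydrogens of its own. The two charged atoms are bonded to each other.

The step as drawn: `Fc1ccccc1C[S@@H+:8][SiH2-:1]>>Fc1ccccc1C[S:8][SiH3:1]`

The step drawn here, read from left to right, is a shift of a hydrogen from sulfur to silicon in the Lewis adduct of a silylene with a single thiol molecule, the second half of the insertion into the S-H bond, computed in the gas phase.

From the drawing alone, the S8-H8 bond breaks and the Si1-H8 bond forms in the same step. Both formal charges are gone on the right-hand side, and silicon ends up with three hydrogens.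

So what does this move cost? How high is the saddle point above the reactant? How many different numbers can honestly be called the barrier of this one saddle point? And when the bare electronic energy gives way to other kinds of energy, does the figure move, and which way?

For these notes, the level is ωB97M-V/def2-TZVP//B3LYP-D3(BJ)/def2-SVP in the gas phase, the energies are given in electronic energy and a barrier is counted from the reactant at its lowest located minimum, unless something else is named. The bare electronic energy gives a barrier that comes to 21.1 kcal/mol above the reactant at its lowest located minimum, in electronic energy at ωB97M-V/def2-TZVP//B3LYP-D3(BJ)/def2-SVP in the gas phase.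

Next on the ladder is zero-point energy. Counting it, the step has a barrier that comes to 18.9 kcal/mol above the reactant at its lowest located minimum, in electronic energy with zero-point energy at ωB97M-V/def2-TZVP//B3LYP-D3(BJ)/def2-SVP in the gas phase. Going from electronic energy to electronic energy with zero-point energy at B3LYP-D3(BJ)/def2-SVP in the gas phase lowers the barrier, counted from the reactant at its lowest located minimum, by 2.2 kcal/mol.

Then enthalpy. The enthalpy of activation is the enthalpy difference between the saddle point and the reactant, which means the electronic energy difference plus the zero-point and thermal corrections. This step has a barrier that comes to 18.7 kcal/mol above the reactant at its lowest located minimum, in enthalpy at ωB97M-V/def2-TZVP//B3LYP-D3(BJ)/def2-SVP in the gas phase. Going from electronic energy to enthalpy at B3LYP-D3(BJ)/def2-SVP in the gas phase lowers the barrier, counted from the reactant at its lowest located minimum, by 2.4 kcal/mol.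

Free energy comes next, starting from the harmonic treatment. Here the step has a barrier that comes to 18.9 kcal/mol above the reactant at its lowest located minimum, in free energy (harmonic, 1 atm) at ωB97M-V/def2-TZVP//B3LYP-D3(BJ)/def2-SVP in the gas phase. Treating the low modes after Grimme brings a barrier that comes to 18.9 kcal/mol above the reactant at its lowest located minimum, in free energy (low modes after Grimme, 1 atm) at ωB97M-V/def2-TZVP//B3LYP-D3(BJ)/def2-SVP in the gas phase.

The standard state is the last thing to change. The harmonic treatment now gives a barrier that comes to 18.9 kcal/mol above the reactant at its lowest located minimum, in free energy (harmonic, 1 M) at ωB97M-V/def2-TZVP//B3LYP-D3(BJ)/def2-SVP in the gas phase. The Grimme treatment gives a barrier that comes to 18.9 kcal/mol above the reactant at its lowest located minimum, in free energy (low modes after Grimme, 1 M) at ωB97M-V/def2-TZVP//B3LYP-D3(BJ)/def2-SVP in the gas phase.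

Where does the step lead? It ends at the neutral `Fc1ccccc1C[S:8][SiH3:1]`, with H8 on silicon.

The step has a reaction energy of -45.5 kcal/mol between the minima at the two ends of the path, in electronic energy at B3LYP-D3(BJ)/def2-SVP in the gas phase.

It also shows a reaction energy of -46.9 kcal/mol between the minima at the two ends of the path, in electronic energy at ωB97M-V/def2-TZVP//B3LYP-D3(BJ)/def2-SVP in the gas phase.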